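Let us begin at the reactant end of the path, where every bond stands as drawn on the left of this scheme: `[O-][N+:8]([O-])=[C:4]1CCCC1.CCC[CH:6]=[O:1]>>CCC[C@@H:6]([C:4]1([N+:8](=O)[O-])CCCC1)[O-:1]`. Take the left side one partner at a time. The first partner is a five-membered carbon ring. One ring carbon, C4, carries a double bond to N8, and N8 bears two oxygens. Each oxygen is drawn with a negative charge and N8 with a positive one. The second partner is a chain of four carbons that ends in C6, which holds one hydrogen and a double bond to O1.

As drawn, from left to right, this step is an addition of a nitronate to an aldehyde, the carbon-carbon step of the Henry reaction.

What has to change? Read the two sides against each other, and you will find one new bond: C4-C6 forms and joins the ring to the chain. C4-N8 drops to a single bond. C6-O1 drops to a single bond as well, and the bond from N8 to one of its oxygens rises to a double bond. On the right, the negative charge is drawn on O1, and C4 is a ring carbon with four single bonds, to N8, to C6 and to its two ring neighbours. C6 is drawn as a stereocentre, with O1, C4, a hydrogen and the rest of the chain around it.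

Two things are open for you to follow: the height of the barrier and the place of the transition state. Two conventions come with the numbers. By bond order is meant the Wiberg bond order in the IAO basis. And unless something else is named, barriers are counted from the complex of the two partners and given in electronic energy, in a conductor-like polarizable continuum model of dimethyl sulfoxide, at B3LYP-D3(BJ)/ma-def2-SVP (with p functions on hydrogen); the geometries were optimised in that medium too.

Now walk along the path, and keep your eye on C4 and C6: once 2% of the stretch of the path in which the bonds change lies behind, the electronic energy at B3LYP-D3(BJ)/ma-def2-SVP (with p functions on hydrogen) in a conductor-like polarizable continuum model of dimethyl sulfoxide has come to 2.5 kcal/mol above the complex of the two partners; C4-C6 measures 2.68 Å (bond order 0.06). Stay with C4-C6: once 80% of that stretch lies behind, the energy has come to 10.6 kcal/mol; C4-C6 measures 1.92 Å (bond order 0.53). The step as a whole comes out with a 9.1 kcal/mol reaction energy in electronic energy between the minima at the two ends of the path at B3LYP-D3(BJ)/ma-def2-SVP (with p functions on hydrogen) in a conductor-like polarizable continuum model of dimethyl sulfoxide.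

So how high is the barrier? The calculation gives a 10.6 kcal/mol barrier in electronic energy above the complex of the two partners at B3LYP-D3(BJ)/ma-def2-SVP (with p functions on hydrogen) in a conductor-like polarizable continuum model of dimethyl sulfoxide. Beside it stands a 10.8 kcal/mol barrier in electronic energy above the complex of the two partners at ωB97M-V/def2-TZVP//B3LYP-D3(BJ)/ma-def2-SVP (with p functions on hydrogen) in a conductor-like polarizable continuum model of dimethyl sulfoxide.

At what point of the stretch does C4-C6 pass the middle of its change? C4-C6 reaches half of its change at 70% of the stretch of the path in which the bonds change. And how many stages do you count? Here is the plain statement: along the path the bonds change in one stage.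

Where does the transition state lie? 80% of the stretch of the path in which the bonds change lies before the transition state. How far has C4-C6 come at that saddle point? At the transition state the forming bond stands at 65% of its change in bond order; under 40% counts as early and over 60% as late, so it is late; the per cent of the stretch measures something else, the place on the way.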